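Bonds to track in `C[C:6](/[CH:4]=[CH:1]\[CH:8]=[C:11](\C(F)(F)F)[CH:3]=[CH2:2])=[CH2:5]>>C/[C:6]1=[CH:4]/[CH:1]=[CH:8]\[C:11](C(F)(F)F)=[CH:3]/[CH2:2][CH2:5]1`: C2-C5 forms and no bond breaks. C2-C3, C11-C8, C1-C4 and C6-C5 each drop to a single bond. C3-C11, C8-C1 and C4-C6 each rise to a double bond. The trifluoromethyl group sits on C11 and the methyl group on C6; C2 and C5 are both methylene ends. The product is an eight-membered ring.

The step drawn here, read from left to right, is an 8 pi electrocyclic ring closure of an octatetraene. The barrier is counted from the lowest conformer of the tetraene; the reactant end of the computed path is a coiled form of the chain that lies above that conformer, so a height counted from that end is smaller and is not the barrier of the reaction.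

Open questions for the saddle point: How long is the new bond there? How far has it come, and where do the old double bonds stand? Does charge collect on either methylene end?

The optimised saddle point has C2-C5 measuring 2.33 Å at the transition state, and the product has C2-C5 measuring 1.53 Å at the product end of the path. A note on definitions: the charges are IAO charges and the bond orders are of Wiberg's kind, in the IAO basis, at B3LYP-D3(BJ)/def2-SVP. C2-C5 stands at 26% of its change in bond order at the transition state, with a C2-C5 bond order of 0.29. Of the double bonds drawn in the tetraene, the outer pair shows a C2-C3 bond order of 1.57 and a C6-C5 bond order of 1.53. The inner pair has a C11-C8 bond order of 1.48 and a C1-C4 bond order of 1.52. The three bonds that are drawn double in the ring carry a C3-C11 bond order of 1.29, a C8-C1 bond order of 1.33 and a C4-C6 bond order of 1.29.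

Now the charges at the two ends. The calculation has C2 with a charge of -0.25 e at the reactant end of the path and C2 with a charge of -0.24 e at the transition state. The other end shows C5 with a charge of -0.26 e at the reactant end of the path and C5 with a charge of -0.24 e at the transition state.

Where does this point lie between tetraene and ring? The transition state is early.

On to the energies: unless the sentence names something else, read every energy as electronic energy at ωB97M-V/def2-TZVP on geometries from B3LYP-D3(BJ)/def2-SVP in the gas phase and every barrier as measured from the reactant at its lowest located minimum. How high is the climb? The calculation gives a 13.5 kcal/mol barrier in electronic energy above the reactant at its lowest located minimum at ωB97M-V/def2-TZVP//B3LYP-D3(BJ)/def2-SVP in the gas phase. And where does the step end? The closure comes with a reaction energy of -19.7 kcal/mol in electronic energy between the reactant and the product, each at its lowest located minimum at ωB97M-V/def2-TZVP//B3LYP-D3(BJ)/def2-SVP in the gas phase.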